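Notes to self on the pyrazoline closure. On first seeing the structures, the forecaster thought of a dipole meeting an alkene to close a ring in a single pass. The reaction as drawn is `CC(=O)[CH:2]=[N+:7]=[N-:6].CS[C:4](C)=[CH2:5]>>CS[C@@:4]1(C)[N:6]=[N:7][C@@H:2](C(C)=O)[CH2:5]1`. For naming, partner A is `CC(=O)[CH:2]=[N+:7]=[N-:6]`, which bears C2, N6 and N7, and partner B is `[CH2:5]=[C:4](C)SC`, which bears C4 and C5. Reading the drawing: C2 bears the acetyl group and one hydrogen, N7 is the middle nitrogen and N6 the terminal one. On the other molecule C4 bears both the methylthio group and a methyl group, and C5 is a plain methylene end. C2-C5 forms and N6-C4 forms, and the drawn product is a five-membered ring made of two nitrogens and three carbons.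

Now the reasoning before any number. The forecaster reasoned that the acetyl group would pull electron density off C2 and leave it as the electrophilic end of the dipole, with N6 as the nucleophilic end, but it was mistaken in that ranking, as the nucleophilic end of a diazo compound is the carbon. It reasoned that sulfur would push electron density toward C5, so that C2 should reach for C5 while N6 should close onto C4. The forecaster argued that the sulfur lone pair could stabilise positive character at C4. From that it expected a rather close carbon-carbon contact and a distinctly stretched nitrogen-carbon contact at the saddle point. The forecaster thought that the fully substituted C4 would also keep the nitrogen end at a distance. For the look of the saddle point, the forecaster assumed a reactant-like geometry, since pairs of this type should reach their saddle point with C4 still close to flat. For the height, the forecaster judged that the dipole in its s-trans form would give a barrier neither small nor large, and it expected the cost of joining two molecules into one to push the free energy up.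

On to the optimised saddle point. The reacting atoms form a ring of five atoms there, and the acetyl carbonyl group is turned s-trans to the reacting C2-N7 double bond. Its character as a saddle point rests on a single imaginary frequency of 480i cm-1. Starting with the carbon-carbon contact, the structure has a C2-C5 distance of 2.19 Å at the transition state. The forecast of 2.20 Å for C2-C5 was 0.01 Å too long, which counts as a hit. For reference, the same pair of atoms ends at a C2-C5 distance of 1.53 Å at the product end of the path. The nitrogen-carbon contact comes next, with an N6-C4 distance of 2.26 Å at the transition state. On that distance, the forecast of 2.75 Å for N6-C4 was 0.49 Å too long. This contact finishes at an N6-C4 distance of 1.50 Å at the product end of the path.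

How far have the bonds come in terms of electrons? A convention to fix beforehand: bond orders are Wiberg bond orders in the IAO basis and charges are IAO charges, at B3LYP-D3(BJ)/def2-SVP. For the carbon-carbon contact, C2-C5 stands at 38% of its change in bond order at the transition state, and for the nitrogen-carbon contact, N6-C4 stands at 32% of its change in bond order. On average the two forming bonds stand at 35% of their change in bond order. Inside the two molecules I note a bond order of 1.51 for C5-C4 and a bond order of 2.25 for N7-N6. As for where the saddle point lies on the way, the blind forecast that the transition state would be early holds: this is an early transition state. Also worth writing down: the path runs in one stage.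

Energies close these notes, and they need their convention too: energies are given in free energy (low modes after Grimme, 1 M) at ωB97M-V/def2-TZVP//B3LYP-D3(BJ)/def2-SVP in the gas phase, unless something else is named, and a barrier is counted from the separated molecules. A useful split of the electronic climb into parts: the 23.7 kcal/mol of electronic energy to distort partner A, the 8.9 kcal/mol of electronic energy to distort partner B and the electronic interaction energy of -19.4 kcal/mol between them add up to the barrier of 13.2 kcal/mol in electronic energy above the separated molecules at B3LYP-D3(BJ)/def2-SVP in the gas phase. Between the two molecules, the electronic distortion energy of partner B at B3LYP-D3(BJ)/def2-SVP in the gas phase, 8.9 kcal/mol, is smaller than that of partner A, 23.7 kcal/mol. The frontier orbitals go into the notes as well: the gap from the HOMO of partner B to the LUMO of partner A at B3LYP-D3(BJ)/def2-SVP, 3.6 eV, is smaller than the gap from the HOMO of partner A to the LUMO of partner B at B3LYP-D3(BJ)/def2-SVP, 7.0 eV. The ring closure as a whole has a -17.5 kcal/mol reaction energy in free energy (low modes after Grimme, 1 M) between the separate, relaxed molecules of the two sides at ωB97M-V/def2-TZVP//B3LYP-D3(BJ)/def2-SVP in the gas phase. The number that the whole estimate was aimed at is a barrier in free energy (low modes after Grimme, 1 M) above the separated molecules at ωB97M-V/def2-TZVP//B3LYP-D3(BJ)/def2-SVP in the gas phase that comes to 31.4 kcal/mol. Concerning that height, the blind forecast of 22.0 kcal/mol for the barrier in free energy (low modes after Grimme, 1 M) above the separated molecules at ωB97M-V/def2-TZVP//B3LYP-D3(BJ)/def2-SVP in the gas phase was 9.4 kcal/mol too low.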